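Let us look at what sits where. In `O=c1o[cH:7][cH:3][cH:4][cH:8]1`, C7 stands next to the ring oxygen and C8 next to the carbonyl carbon. In `CS[C:2](C)=[CH2:6]`, C2 carries a methylthio group and a methyl group, and C6 is a methylene end. We write the whole step on the board as `O=c1o[cH:7][cH:3][cH:4][cH:8]1.CS[C:2](C)=[CH2:6]>>CS[C@:2]1(C)[C@H:8]2C(=O)O[C@H:7]([CH:3]=[CH:4]2)[CH2:6]1`. The new bonds are C8-C2 and C7-C6. C2-C6 drops to a single bond, and C4-C3 gains double-bond character. The former ring oxygen and the carbonyl carbon end up as a two-atom bridge.

The step drawn here, read from left to right, is a Diels-Alder reaction of a 2-pyrone with an alkene.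

Before any numbers, we go through what a forecaster made of these structures. The forecaster reasoned that the pyrone would be an electron-poor diene, with its carbonyl pulling density out of the chain. It argued that the methylthio group would act as a good donor. That match should lower the cost relative to a plain alkene. The pyrone would still have to give up its delocalization, and the disubstituted alkene would pay something too. For the whole step, the forecaster reasoned that trading two pi bonds for two new single bonds would be strongly downhill. The lost delocalization and the new bicyclic lactone with its quaternary carbon should take back part of that.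

Now we need a height for the climb. Unless something else is named, an energy here is an electronic energy at ωB97M-V/def2-TZVP on geometries from B3LYP-D3(BJ)/def2-SVP in the gas phase and a barrier is counted from the separated molecules. For the saddle point of this step, the calculation finds a barrier that comes to 19.2 kcal/mol in electronic energy above the separated molecules at ωB97M-V/def2-TZVP//B3LYP-D3(BJ)/def2-SVP in the gas phase. The blind forecast of 21.0 kcal/mol for the barrier in electronic energy above the separated molecules at ωB97M-V/def2-TZVP//B3LYP-D3(BJ)/def2-SVP in the gas phase lies 1.8 kcal/mol over the calculated value and counts as a hit.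

Next we hold the geometries still and change only the method. With the saddle point and the minima on both sides kept as optimised at B3LYP-D3(BJ)/def2-SVP, the barrier in electronic energy above the separated molecules in the gas phase comes to 12.3 kcal/mol at B3LYP-D3(BJ)/def2-SVP, 12.9 kcal/mol at B3LYP-D3(BJ)/6-31G(d), 15.5 kcal/mol at M06-2X/6-31G(d), 17.8 kcal/mol at ωB97X-D/6-311+G(d,p) and 19.2 kcal/mol at ωB97M-V/def2-TZVP. We take the shifts one at a time. Set against B3LYP-D3(BJ)/def2-SVP, B3LYP-D3(BJ)/6-31G(d)//B3LYP-D3(BJ)/def2-SVP moves the barrier, counted from the separated molecules, by 0.6 kcal/mol: the two values count as about the same; both barriers are in electronic energy in the gas phase. Then, set against B3LYP-D3(BJ)/def2-SVP, M06-2X/6-31G(d)//B3LYP-D3(BJ)/def2-SVP raises the barrier, counted from the separated molecules, by 3.2 kcal/mol; both barriers are in electronic energy in the gas phase. And set against B3LYP-D3(BJ)/def2-SVP, ωB97X-D/6-311+G(d,p)//B3LYP-D3(BJ)/def2-SVP raises the barrier, counted from the separated molecules, by 5.5 kcal/mol; both barriers are in electronic energy in the gas phase.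

Where does the step lead? It ends at a reaction energy of -23.4 kcal/mol in electronic energy between the minima at the two ends of the path at ωB97M-V/def2-TZVP//B3LYP-D3(BJ)/def2-SVP in the gas phase. The calculation also has a reaction energy of -16.5 kcal/mol in electronic energy between the minima at the two ends of the path at B3LYP-D3(BJ)/def2-SVP in the gas phase. We add a reaction energy of -29.2 kcal/mol in electronic energy between the separate, relaxed molecules of the two sides at ωB97M-V/def2-TZVP//B3LYP-D3(BJ)/def2-SVP in the gas phase. The blind forecast of -22.0 kcal/mol for the reaction energy in electronic energy between the separate, relaxed molecules of the two sides at ωB97M-V/def2-TZVP//B3LYP-D3(BJ)/def2-SVP in the gas phase lies 7.2 kcal/mol over the calculated value.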